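`O=[C:1]1C[NH:8]1.O=[c:3]1[nH][c:9]1=O`

Let us start with the bookkeeping. C3-C1 forms, N8-C9 forms, N8-C1 breaks, and C3-C9 breaks. That is the whole list, and it is worth drawing slowly.

On the left of the board we have `O=[C:1]1C[NH:8]1`, a ring of three atoms: the carbonyl carbon C1, a methylene group, and the nitrogen N8, which carries a hydrogen. Next to it we draw `O=[c:3]1[nH][c:9]1=O`, again a ring of three atoms: two carbonyl carbons, C3 and C9, bonded to each other and both bonded to one nitrogen with its hydrogen. The product is `O=[C:1]1C[NH:8][C:9](=O)N[C:3]1=O`, a ring of six atoms. If we walk around it, C1 goes to the methylene group, then N8, then C9, then the nitrogen of the second partner, then C3, and back to C1. So each small ring opens at one bond, N8-C1 in one partner and C3-C9 in the other, and the open ends are joined crosswise.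

The reacting atoms C1, N8, C9 and C3 form a ring of four atoms at the transition state. Four bonds on four atoms leaves us with several open questions. Where on the path does the transition state lie? How high is it? Do the two new bonds arrive at one pace, or one after the other?

We write two conventions on the board. As to wording, by bond order is meant the Wiberg bond order in the IAO basis. And energies are given in electronic energy at B3LYP-D3(BJ)/def2-SVP in the gas phase, unless something else is named, and a barrier is counted from the complex of the two partners.

Now we walk from the reactant end. At our opening stop we look at all four contacts at once, the two between the partners and the two inside the small rings: 25% into the stretch of the path in which the bonds change, the electronic energy at B3LYP-D3(BJ)/def2-SVP in the gas phase stands at 34.2 kcal/mol above the complex of the two partners; C3-C1 is 2.63 Å long (bond order 0.05), N8-C9 is 1.59 Å long (0.68), N8-C1 is 1.51 Å long (0.77), C3-C9 is 1.61 Å long (0.69).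

The next thing to ask is where the top is. Here the transition state comes at 29% of the stretch of the path in which the bonds change, and judged by how far the bond changes have come, the transition state is early. For the height, the calculation finds a 34.9 kcal/mol barrier in electronic energy above the complex of the two partners at B3LYP-D3(BJ)/def2-SVP in the gas phase. On the same geometries, the second method returns a 36.2 kcal/mol barrier in electronic energy above the complex of the two partners at ωB97M-V/def2-TZVP//B3LYP-D3(BJ)/def2-SVP in the gas phase.

With the top located, we look at the carbon end of the four-atom ring against the nitrogen end. At that place at the transition state, C3-C1 is less advanced than N8-C9.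

What about the two ring bonds that open? In the computed path along the path C3-C9 and N8-C1 change together.

Is there any resting place on the way across? We find that the path has a single stage.

Now we move on toward the product side and look again at the same four distances, with an eye on the contact between the two carbonyl carbons C3 and C1 and on what remains of the two old ring bonds: 76% into the stretch of the path in which the bonds change, the electronic energy at B3LYP-D3(BJ)/def2-SVP in the gas phase stands at 41.3 kcal/mol below the complex of the two partners; C3-C1 is 2.03 Å long (bond order 0.61), N8-C9 is 1.38 Å long (1.14), N8-C1 is 2.13 Å long (0.10), C3-C9 is 2.16 Å long (0.04).

That leaves our question about the pace of the two new bonds, and the answer for the whole walk is that along the path C3-C1 lags behind N8-C9.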